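Let us look at what sits where in `CO[c:5]1o[cH:4][cH:8][cH:3]1.C1COC(C[CH:9]=[O:1])O1>>CO[C@@:5]12O[C@@H:4]([CH:8]=[CH:3]1)[C@H:9](CC1OCCO1)[O:1]2`. On the furan ring, C5 carries the methoxy group and the ring oxygen, and C4, the other carbon bonded to that oxygen, carries a hydrogen. On the aldehyde, C9 is the carbonyl carbon, doubly bonded to O1, and a methylene links C9 to the five-membered dioxolane ring.

As drawn, from left to right, this step is a hetero-Diels-Alder reaction of a diene with a heterodienophile.

Two bonds form, and we mark them on the board: C4-C9 forms and C5-O1 forms. C9-O1 drops to a single bond and C8-C3 rises to a double bond. In the product, C5 bears three oxygens.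

What would a forecaster make of this from the drawing alone? The forecaster reasoned that the methoxy group would make the furan electron-rich. The forecaster thought the aldehyde weakly activated and the dioxolane too remote to change that. From these two points the forecaster guessed a value for the barrier. At the far end of the path, the forecaster expected the lost stabilisation of the furan ring and the bridged product to limit the energy released. Two new single bonds should outweigh that loss, so the step should run downhill.

Now we fix our terms: unless something else is named, barriers are counted from the separated molecules and given in electronic energy, in the gas phase, at ωB97M-V/def2-TZVP//B3LYP-D3(BJ)/def2-SVP.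

For the saddle point, the calculation arrives at a 14.5 kcal/mol barrier at ωB97M-V/def2-TZVP//B3LYP-D3(BJ)/def2-SVP in the gas phase, in electronic energy, above the separated molecules. The blind forecast of 23.0 kcal/mol for the barrier in electronic energy above the separated molecules at ωB97M-V/def2-TZVP//B3LYP-D3(BJ)/def2-SVP in the gas phase proved 8.5 kcal/mol too high.

Let us stay at this one saddle point and walk through the kinds of energy. Zero-point energy comes in with a 16.5 kcal/mol barrier at ωB97M-V/def2-TZVP//B3LYP-D3(BJ)/def2-SVP in the gas phase, in electronic energy with zero-point energy, above the separated molecules. The enthalpy of activation is the enthalpy difference between the saddle point and the starting point, which adds zero-point and thermal terms to the electronic energy. For that quantity we write a 15.6 kcal/mol barrier at ωB97M-V/def2-TZVP//B3LYP-D3(BJ)/def2-SVP in the gas phase, in enthalpy, above the separated molecules. Free energy brings a 30.3 kcal/mol barrier at ωB97M-V/def2-TZVP//B3LYP-D3(BJ)/def2-SVP in the gas phase, in free energy (harmonic, 1 atm), above the separated molecules. The low modes get their own treatment in a 31.0 kcal/mol barrier at ωB97M-V/def2-TZVP//B3LYP-D3(BJ)/def2-SVP in the gas phase, in free energy (low modes after Grimme, 1 atm), above the separated molecules. The standard state is our last setting, and here we note a 28.4 kcal/mol barrier at ωB97M-V/def2-TZVP//B3LYP-D3(BJ)/def2-SVP in the gas phase, in free energy (harmonic, 1 M), above the separated molecules. Beside it we put a 29.1 kcal/mol barrier at ωB97M-V/def2-TZVP//B3LYP-D3(BJ)/def2-SVP in the gas phase, in free energy (low modes after Grimme, 1 M), above the separated molecules.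

Now the zero of the count. The two molecules can also start from their complex, the minimum at the reactant end of the path. From there we have a 19.0 kcal/mol barrier at ωB97M-V/def2-TZVP//B3LYP-D3(BJ)/def2-SVP in the gas phase, in electronic energy, above the complex of the two partners. The same zero carries a 22.6 kcal/mol barrier at ωB97M-V/def2-TZVP//B3LYP-D3(BJ)/def2-SVP in the gas phase, in free energy (low modes after Grimme, 1 atm), above the complex of the two partners.

Where does the step lead? The path closes with a -3.2 kcal/mol reaction energy at ωB97M-V/def2-TZVP//B3LYP-D3(BJ)/def2-SVP in the gas phase, in electronic energy, between the minima at the two ends of the path. The geometry level shows a 3.4 kcal/mol reaction energy at B3LYP-D3(BJ)/def2-SVP in the gas phase, in electronic energy, between the minima at the two ends of the path. We also record a -8.2 kcal/mol reaction energy at ωB97M-V/def2-TZVP//B3LYP-D3(BJ)/def2-SVP in the gas phase, in electronic energy, between the separate, relaxed molecules of the two sides. The blind forecast of -9.0 kcal/mol for the reaction energy in electronic energy between the separate, relaxed molecules of the two sides at ωB97M-V/def2-TZVP//B3LYP-D3(BJ)/def2-SVP in the gas phase proved 0.8 kcal/mol too low, which counts as a hit.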